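Here is the reaction as drawn, and keep your eye on the labels: `O=C1CC[N+:3](=[CH2:5])[N-:2]1.CCC(=O)/[CH:6]=[CH:1]\C>>CCC(=O)[C@H:6]1[CH2:5][N:3]2CCC(=O)[N:2]2[C@H:1]1C`. The step drawn here, read from left to right, is a 1,3-dipolar cycloaddition of an azomethine imine to an alkene.

What sits at the reacting atoms of the azomethine imine? You see a five-membered ring that holds N2 and N3 side by side. N3 carries the positive charge and a methylene group, C5, joined to it by a double bond. N2 carries the negative charge and is also bonded to the carbonyl carbon of the ring. And the alkene? C6 bears a propanoyl group, C1 bears a methyl group, and each of the two carbons has one hydrogen; the drawing places the propanoyl and methyl groups cis across the double bond.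

Which bonds change? Two bonds form: C5-C6 forms between the methylene carbon and the carbon bearing the propanoyl group, and N2-C1 forms between the negatively charged nitrogen and the carbon bearing the methyl group. In the same step, C5-N3 drops to a single bond, and C6-C1 drops to a single bond. What do you get? The product has a new five-membered ring of C6, C5, N3, N2 and C1, which shares N2 and N3 with the original ring. Neither nitrogen has a formal charge in the product, and C6 and C1 are stereocentres.

As its zero a barrier has the separated molecules; all barriers rest on electronic energies from B3LYP-D3(BJ)/def2-SVP; the structures are the gas-phase ones throughout, and a solvent model is laid on them in single-point calculations. For this step a barrier of 7.5 kcal/mol in a conductor-like polarizable continuum model of acetonitrile stands beside one of 7.2 kcal/mol in the SMD (solvation model based on density) continuum model of acetonitrile; that makes a shift of -0.3 kcal/mol. Across the 247 steps counted in this class, the median of the shifts is -0.7 kcal/mol, and -1.2 kcal/mol to -0.4 kcal/mol is the span of eight in ten; this step is one of the counted; it lies above that span. For a further step that belongs to this class, the barrier in the conductor-like model of acetonitrile less 0.7 kcal/mol serves as the estimate of the one in the SMD model of acetonitrile, in most cases within 0.5 kcal/mol, the farthest that the span runs from its median; the margin is on the shift alone, not on how true either model is; at 0.5 kcal/mol the margin is over half of the median's 0.7 kcal/mol: the rule says which way the barrier shifts rather than how far. Taking this step as the case, 7.5 kcal/mol less 0.7 kcal/mol is 6.8 kcal/mol; in the SMD model of acetonitrile the calculation finds 7.2 kcal/mol, and that leaves 0.4 kcal/mol, inside the margin; with nothing taken off the gap would be 0.3 kcal/mol: on this step the rule does worse than leaving the barrier as it is; the margin goes by the span's longer side, so a step past the end that lies nearer the median may still be inside it.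

How often such an estimate holds was counted on some computed cases of the class; for further cases it may hold less often.

The path computed for this step runs through the endo saddle point, though the exo one is lower in energy.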